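`CC(C)Cc1cc[c:3](-[c:4]2[n:5][o:2][c:6](=O)[o:1]2)cn1`

A: On the pyridine ring with its isobutyl group, C3 carries C4 of a five-membered ring: `CC(C)Cc1cc[c:3](-[c:4]2[n:5][o:2][c:6](=O)[o:1]2)cn1>>CC(C)Cc1cc[c:3]([N:5]=[C:4]=[O:1])cn1.O=[C:6]=[O:2]`. C4 also bears N5 and O1, N5 is bonded to O2, and C6 stands between O1 and O2 with a carbonyl oxygen of its own.

B: Which bonds change as drawn?

A: C3-N5 forms; C3-C4, N5-O2 and C6-O1 break. The step drawn here, read from left to right, is a loss of carbon dioxide from a dioxazolone to an isocyanate (the Lossen type).

B: What would one expect from the drawing alone?

A: The forecaster reasoned that N5-O2 was the weak link. Stretching it should unmask an electron-poor nitrogen at N5, and the pyridyl group should migrate toward that nitrogen. The forecaster thought that the cost of breaking that bond would set the barrier, partly repaid by the incipient carbon dioxide and the forming C3-N5.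

B: And the overall energy?

A: The forecaster argued that carbon dioxide and an isocyanate, both very stable, would replace a ring with a weak oxygen-nitrogen bond, so the step should run downhill.

B: How high is the barrier?

A: Barriers are counted from the reactant at its lowest located minimum; unless something else is named they are given in electronic energy, in the gas phase, at ωB97M-V/def2-TZVP//B3LYP-D3(BJ)/def2-SVP. The calculation finds a barrier of 44.5 kcal/mol in electronic energy above the reactant at its lowest located minimum at ωB97M-V/def2-TZVP//B3LYP-D3(BJ)/def2-SVP in the gas phase. The blind forecast of 32.0 kcal/mol for the barrier in electronic energy above the reactant at its lowest located minimum at ωB97M-V/def2-TZVP//B3LYP-D3(BJ)/def2-SVP in the gas phase was 12.5 kcal/mol too low.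

B: Is that the only number one can quote?

A: With zero-point energy, the calculation has a barrier of 41.3 kcal/mol in electronic energy with zero-point energy above the reactant at its lowest located minimum at ωB97M-V/def2-TZVP//B3LYP-D3(BJ)/def2-SVP in the gas phase. Enthalpy gives a barrier of 42.1 kcal/mol in enthalpy above the reactant at its lowest located minimum at ωB97M-V/def2-TZVP//B3LYP-D3(BJ)/def2-SVP in the gas phase.

B: Free energy?

A: The harmonic treatment yields a barrier of 40.0 kcal/mol in free energy (harmonic, 1 atm) above the reactant at its lowest located minimum at ωB97M-V/def2-TZVP//B3LYP-D3(BJ)/def2-SVP in the gas phase. Treating the low modes after Grimme yields a barrier of 40.5 kcal/mol in free energy (low modes after Grimme, 1 atm) above the reactant at its lowest located minimum at ωB97M-V/def2-TZVP//B3LYP-D3(BJ)/def2-SVP in the gas phase.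

B: What does the standard state change?

A: A standard state names the reference pressure or concentration to which a free energy refers, and for a dissolved species that reference is a fixed molar concentration. The harmonic treatment then has a barrier of 40.0 kcal/mol in free energy (harmonic, 1 M) above the reactant at its lowest located minimum at ωB97M-V/def2-TZVP//B3LYP-D3(BJ)/def2-SVP in the gas phase. The Grimme treatment has a barrier of 40.5 kcal/mol in free energy (low modes after Grimme, 1 M) above the reactant at its lowest located minimum at ωB97M-V/def2-TZVP//B3LYP-D3(BJ)/def2-SVP in the gas phase.

B: And other levels on the same geometries?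

A: Keeping the structures of the saddle point and of the minima on both sides as B3LYP-D3(BJ)/def2-SVP gave them, the barrier in electronic energy above the reactant at its lowest located minimum in the gas phase is 41.9 kcal/mol at B3LYP-D3(BJ)/def2-SVP, 46.7 kcal/mol at M06-2X/6-311+G(d,p), 52.4 kcal/mol at M06-2X/6-31G(d), 46.5 kcal/mol at PBE0-D3(BJ)/def2-TZVP and 44.5 kcal/mol at ωB97M-V/def2-TZVP.

B: How does each compare with the level of the geometry?

A: Going from B3LYP-D3(BJ)/def2-SVP to M06-2X/6-311+G(d,p)//B3LYP-D3(BJ)/def2-SVP, in electronic energy in the gas phase, raises the barrier, counted from the reactant at its lowest located minimum, by 4.8 kcal/mol. With the smaller basis, going from B3LYP-D3(BJ)/def2-SVP to M06-2X/6-31G(d)//B3LYP-D3(BJ)/def2-SVP, in electronic energy in the gas phase, raises the barrier, counted from the reactant at its lowest located minimum, by 10.5 kcal/mol. Then, going from B3LYP-D3(BJ)/def2-SVP to PBE0-D3(BJ)/def2-TZVP//B3LYP-D3(BJ)/def2-SVP, in electronic energy in the gas phase, raises the barrier, counted from the reactant at its lowest located minimum, by 4.6 kcal/mol.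

B: Where does the step lead?

A: The path ends with a reaction energy of -40.8 kcal/mol in electronic energy between the minima at the two ends of the path at ωB97M-V/def2-TZVP//B3LYP-D3(BJ)/def2-SVP in the gas phase. The geometry's own level has a reaction energy of -46.1 kcal/mol in electronic energy between the minima at the two ends of the path at B3LYP-D3(BJ)/def2-SVP in the gas phase. Apart, the molecules show a reaction energy of -37.6 kcal/mol in electronic energy between the separate, relaxed molecules of the two sides at ωB97M-V/def2-TZVP//B3LYP-D3(BJ)/def2-SVP in the gas phase. The blind forecast of -55.0 kcal/mol for the reaction energy in electronic energy between the separate, relaxed molecules of the two sides at ωB97M-V/def2-TZVP//B3LYP-D3(BJ)/def2-SVP in the gas phase was 17.4 kcal/mol too low.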